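Look at the bonds that have to be made and broken in `CC(C)C[C@H:4]([C:1]#[CH:5])[O:8][S:6]C>>CC(C)C[CH:4]=[C:1]=[CH:5][S@@:6](C)=[O:8]`: C5-S6 forms and C4-O8 breaks. What else changes in the drawing? On the left, O8 stands on C4 and carries S6, which also bears a methyl group, while C1 and C5 share a triple bond at the end of the chain. On the right, S6 stands on C5 and keeps O8, and C4, C1 and C5 make up an allene. C1-C4 rises to a double bond, O8-S6 rises to a double bond, and C5-C1 drops from a triple to a double bond. The step drawn here, read from left to right, is a [2,3]-sigmatropic rearrangement of a propargylic sulfenate to an allenyl sulfoxide. At the saddle point of this step, the reacting atoms C4, C1, C5, S6 and O8 form a ring of five atoms.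

What is open? How high does that saddle point stand above the reactant, where does the product lie against the reactant, and how far do these numbers differ from level to level? The saddle point and the minima on both sides were optimised at B3LYP-D3(BJ)/def2-SVP in the gas phase, and every other level here is a single point on those structures. Here the level is B3LYP-D3(BJ)/def2-SVP in the gas phase, energies are told in electronic energy and a barrier is measured from the reactant at its lowest located minimum, save where something else is named. What stands between reactant and saddle point? You find a barrier of 21.5 kcal/mol at B3LYP-D3(BJ)/def2-SVP in the gas phase, in electronic energy, above the reactant at its lowest located minimum. And the product? The calculation has a reaction energy of 3.5 kcal/mol at B3LYP-D3(BJ)/def2-SVP in the gas phase, in electronic energy, between the reactant and the product, each at its lowest located minimum.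

Now hold the basis set and take the next level, B3LYP/def2-SVP. What does it give you? Its single point comes to a barrier of 22.7 kcal/mol at B3LYP/def2-SVP//B3LYP-D3(BJ)/def2-SVP in the gas phase, in electronic energy, above the reactant at its lowest located minimum. For the product you read a reaction energy of 4.5 kcal/mol at B3LYP/def2-SVP//B3LYP-D3(BJ)/def2-SVP in the gas phase, in electronic energy, between the reactant and the product, each at its lowest located minimum. Going from B3LYP-D3(BJ)/def2-SVP to B3LYP/def2-SVP//B3LYP-D3(BJ)/def2-SVP, in electronic energy in the gas phase, raises the barrier, counted from the reactant at its lowest located minimum, by 1.2 kcal/mol.

Next comes ωB97M-V/def2-TZVP, again a single point. What do you get from it? This time the calculation reports a barrier of 23.8 kcal/mol at ωB97M-V/def2-TZVP//B3LYP-D3(BJ)/def2-SVP in the gas phase, in electronic energy, above the reactant at its lowest located minimum. The product comes with a reaction energy of -3.4 kcal/mol at ωB97M-V/def2-TZVP//B3LYP-D3(BJ)/def2-SVP in the gas phase, in electronic energy, between the reactant and the product, each at its lowest located minimum. Going from B3LYP-D3(BJ)/def2-SVP to ωB97M-V/def2-TZVP//B3LYP-D3(BJ)/def2-SVP, in electronic energy in the gas phase, raises the barrier, counted from the reactant at its lowest located minimum, by 2.3 kcal/mol.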